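The propyl member: `CCCCC[S@@H+:4][SiH2-:9]>>CCCCC[S:4][SiH3:9]`. The 3-methoxyphenyl member: `COc1cccc(CC[S@@H+:4][SiH2-:9])c1>>COc1cccc(CC[S:4][SiH3:9])c1`.

One class holds both reactions shown: taken from left to right as drawn, either one is a shift of a hydrogen from sulfur to silicon in the Lewis adduct of a silylene with a single thiol molecule, the second half of the insertion into the S-H bond, computed in the gas phase.

Same in both the propyl member and the 3-methoxyphenyl member: the atoms to watch are S4, Si9 and H4, and S4 carries a chain of two methylene carbons. The left-hand side of each reaction is a single molecule. There S4 is bonded to that chain, to Si9 and to H4, and it has a positive formal charge. Si9 has a negative formal charge and bears two hydrogens. The right-hand side of each reaction is also a single molecule, now with no formal charges. S4 has two neighbours, the chain and Si9, and Si9 bears three hydrogens, the former H4 among them. Bond changes, for both reactions: the Si9-H4 bond forms, and the S4-H4 bond breaks.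

The one changed group is at the outer end of the methylene chain. The propyl member has an open chain of three carbons there. The 3-methoxyphenyl member has a six-membered benzene ring there, with a methoxy group two ring positions along from the point of attachment. Either group stands further off from the reacting atoms: two methylene carbons lie between it and S4, on both sides of both reactions.

The structures of reactants and products were optimised once, at B3LYP-D3(BJ)/def2-SVP, and both levels use them; only the level changes; the reaction energies stay electronic and in the gas phase; for both members the reaction energy is taken between the reactant and the product, each at its lowest located minimum, right-hand side less left-hand side; two reaction energies within 1.0 kcal/mol of each other are too close to call; otherwise the more negative one is named as the lower.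

For the reaction energy at B3LYP-D3(BJ)/def2-SVP the calculation returns -42.5 kcal/mol for the propyl member and -43.9 kcal/mol for the 3-methoxyphenyl member: a difference of 1.4 kcal/mol, and the 3-methoxyphenyl member lies lower.

Taken at ωB97M-V/def2-TZVP, the reaction energy is -43.8 kcal/mol in the propyl member's case and -44.8 kcal/mol in the 3-methoxyphenyl member's; with a difference of 1.0 kcal/mol no lower member is named.

On paper, the 3-methoxyphenyl member's reaction forwards and the propyl member's backwards add up to an exchange, whose energy is the 3-methoxyphenyl member's reaction energy less the propyl member's.

On going from B3LYP-D3(BJ)/def2-SVP to ωB97M-V/def2-TZVP the reaction energy of the propyl member shifts by -1.3 kcal/mol, the one of the 3-methoxyphenyl member by -0.9 kcal/mol; the difference between the two changes by 0.4 kcal/mol, from -1.4 kcal/mol to -1.0 kcal/mol.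

Within the class (123 counted pairs from 117 reactions), the median sizes are 1.4 kcal/mol for the shift of a reaction energy and 0.4 kcal/mol for the change of a difference; in eight pairs out of ten the change stays at 0.7 kcal/mol or less; a lower member can be named at B3LYP-D3(BJ)/def2-SVP in 60 pairs: at ωB97M-V/def2-TZVP the same member is lower in 49, the other in none, and the call is too close in 11; the pairs counted for the class include this pair.

Looking ahead to the next pair of this class, the difference at B3LYP-D3(BJ)/def2-SVP serves as the estimate at ωB97M-V/def2-TZVP, to within 0.7 kcal/mol eight times out of ten; the ranking is kept in 49 of 60 ranked pairs; a difference changes by 0.4 kcal/mol in the median, a reaction energy on its own shifts by 1.4 kcal/mol: at least twice as much; agreement between the two settings is counted; the accuracy of either level is a separate matter.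

For this pair the rule is off by 0.4 kcal/mol, a miss within the 0.7 kcal/mol that covers eight pairs in ten; at B3LYP-D3(BJ)/def2-SVP the lower reaction energy belongs to the 3-methoxyphenyl member; at ωB97M-V/def2-TZVP the call is too close.

How often such an estimate holds was counted on some computed cases of the class; for further cases it may hold less often.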